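Bonds to make and break in `C1CC([C:4](=[O:1])[SiH3:3])C1>>C1CC([C:4][O:1][SiH3:3])C1`: Si3-O1 forms and Si3-C4 breaks. The step drawn here, read from left to right, is a 1,2-shift of silicon from carbon to oxygen in an acylsilane. In the reactant, C4 is a carbonyl carbon, double-bonded to O1 and single-bonded to Si3 and to one carbon of a four-membered ring of carbons. Si3 carries three hydrogens, and C4 carries none. O1 has C4 as its one partner. On the product side C4-O1 drops to a single bond, and O1 has two partners, C4 and Si3. C4 is left with two bonds, one to O1 and one to the ring carbon, with no hydrogen and no formal charge: the product is a siloxycarbene. The reactant has no formal charge either. One level serves throughout, B3LYP-D3(BJ)/def2-SVP, and the energies are electronic; as its zero a barrier has the reactant at its lowest located minimum; nothing was optimised in a solvent model: the gas-phase geometries are kept, and the energy in such a model is computed on them as they are. The barrier of this step is 37.0 kcal/mol in the gas phase, 37.5 kcal/mol in a conductor-like polarizable continuum model of toluene; that makes a shift of +0.5 kcal/mol. Across the 105 steps counted in this class, the barrier shifts by a median of +0.5 kcal/mol, in eight of ten steps by +0.1 kcal/mol to +0.9 kcal/mol; this step, itself counted, lies within that span. As for a further step of this class, the estimate of the barrier in the conductor-like model of toluene is the value in the gas phase plus 0.5 kcal/mol; that estimate has a margin of 0.4 kcal/mol (so far does the span reach from its median); the margin speaks of the shift alone and leaves open whether the continuum model is right; more than half of the median shift is margin here (0.4 kcal/mol of 0.5 kcal/mol): the direction carries to a further step, the size much less so. For the step at hand, 37.0 kcal/mol plus 0.5 kcal/mol gives 37.5 kcal/mol, the very value computed in the conductor-like model of toluene, to the tenth; without the 0.5 kcal/mol of the rule the gap is 0.5 kcal/mol. B3LYP-D3(BJ)/def2-SVP puts this step's gas-phase barrier too high: on the same geometries ωB97M-V/def2-TZVP gives 29.7 kcal/mol.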